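`C[CH:1]=[C:8]=O.COC(OC)[CH:5]=[O:2]>>COC(OC)[C@H:5]1[C@H:1](C)[C:8](=O)[O:2]1`

`C[CH:1]=[C:8]=O.Fc1cc(F)cc([CH:5]=[O:2])c1>>C[C@H:1]1[C:8](=O)[O:2][C@@H:5]1c1cc(F)cc(F)c1`

As drawn, from left to right, either reaction is a [2+2] cycloaddition of a ketene with a carbonyl compound to a beta-lactone.

The single change between the two reactions is the group on C5 of the aldehyde: the dimethoxymethyl member carries a dimethoxymethyl group there, and the 3,5-difluorophenyl member a 3,5-difluorophenyl group. In the dimethoxymethyl member, the atom bound to C5 is a carbon bearing two methoxy groups and one hydrogen. In the 3,5-difluorophenyl member, it is a carbon of a benzene ring with fluorine atoms at both meta positions. In each case the group stands directly on C5, an atom that gains a bond in the reaction. The ketene is the same in both members: C1 bears a methyl group and one hydrogen and is doubly bonded to C8, which is also doubly bonded to its oxygen. Two bonds form, C1-C5 and C8-O2. C1-C8 drops to a single bond, and C5-O2 drops to a single bond. Each product is a beta-lactone with a four-membered ring. In this ring, C8 is a carbonyl carbon bound to O2, C1 bears the methyl group, and C5 bears the group that distinguishes the members.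

The numbers compared are electronic energies in the gas phase; for either member a barrier is the height above the separated molecules; each structure is the one optimised at B3LYP-D3(BJ)/def2-SVP, whatever the level of its energy; at 1.0 kcal/mol or less a gap counts as too close to call.

At B3LYP-D3(BJ)/def2-SVP the calculation gives 16.7 kcal/mol for the dimethoxymethyl member and 16.1 kcal/mol for the 3,5-difluorophenyl member: the two lie 0.6 kcal/mol apart, too close to call.

At ωB97M-V/def2-TZVP, the dimethoxymethyl member has a barrier of 20.7 kcal/mol and the 3,5-difluorophenyl member one of 22.7 kcal/mol: the two lie 2.0 kcal/mol apart, and the dimethoxymethyl member has the lower barrier.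

The barriers move by +4.0 kcal/mol for the dimethoxymethyl member and by +6.6 kcal/mol for the 3,5-difluorophenyl member between B3LYP-D3(BJ)/def2-SVP and ωB97M-V/def2-TZVP; the gap between the two, counted as the 3,5-difluorophenyl member's barrier less the dimethoxymethyl member's, changes from -0.6 kcal/mol to +2.0 kcal/mol, by 2.6 kcal/mol.

Among 461 counted pairs that 357 reactions of the class form, a single barrier moves by a median of 4.7 kcal/mol, the gap of a pair by a median of 0.7 kcal/mol, signs left aside; eight of ten gaps stay within 1.5 kcal/mol; among the 338 pairs with a called gap at B3LYP-D3(BJ)/def2-SVP the order is the same at ωB97M-V/def2-TZVP for 306, the other way round for 4 and too close to call for 28; this pair is one of those counted.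

If a further pair of this class is in question, carry the gap over from B3LYP-D3(BJ)/def2-SVP to ωB97M-V/def2-TZVP unchanged and allow 1.5 kcal/mol, which covers eight cases of ten; a barrier by itself moves by 4.7 kcal/mol in the median, at least twice as far as a gap (0.7 kcal/mol); what is counted is what the change of level does to a pair's gap, not the error of either level.

This pair's gap moves by 2.6 kcal/mol, beyond the allowance of 1.5 kcal/mol; too close to call at B3LYP-D3(BJ)/def2-SVP, the pair's order is called at ωB97M-V/def2-TZVP: the dimethoxymethyl member has the lower barrier.

How often such an estimate holds was counted on some computed cases of the class; for further cases it may hold less often.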